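Before anything else, a sceptic wants the frontier orbitals of the two molecules in `CC(C)(c1cccc(Cl)c1)[C:4]#[CH:5].C[B:3](Cl)[Cl:9]>>CC(C)(c1cccc(Cl)c1)/[C:4](=[CH:5]/[Cl:9])[B:3](C)Cl`. Here partner A is `[CH:5]#[C:4]C(C)(C)c1cccc(Cl)c1`, which bears C4 and C5, and partner B is `C[B:3](Cl)[Cl:9]`, which bears B3 and Cl9. The calculation places the HOMO of partner A at -6.7 eV at B3LYP-D3(BJ)/def2-SVP and the LUMO of partner B at -1.1 eV at B3LYP-D3(BJ)/def2-SVP. Opposite these stand the HOMO of partner B at -8.4 eV at B3LYP-D3(BJ)/def2-SVP and the LUMO of partner A at -0.6 eV at B3LYP-D3(BJ)/def2-SVP. Two pairings are open to the two molecules, and the orbital energies have to be compared pair by pair. The gap from the HOMO of partner B to the LUMO of partner A at B3LYP-D3(BJ)/def2-SVP, 7.8 eV, is larger than the gap from the HOMO of partner A to the LUMO of partner B at B3LYP-D3(BJ)/def2-SVP, 5.5 eV. Does the electron flow really run along the narrower gap? That question stays open until charges are at hand.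

The step drawn here, read from left to right, is a haloboration of an alkyne, boron and the halogen adding to one side over four centres.

What does the drawing demand? Two bonds must form, C4-B3 and C5-Cl9, and one must break, B3-Cl9. C4-C5 is drawn as a triple bond on the left and as a double bond on the right. C4 bears a carbon with two methyl groups and a chlorophenyl ring, while C5 bears a hydrogen. Boron starts with a methyl group and two chlorines, and one of those chlorines, Cl9, has to travel to C5. Does the path stop at an intermediate on the way? How far has each bond come at the saddle point? Neither can be read from the drawing, so the geometry has to be looked at next.

The saddle point, with a single imaginary frequency of 250i cm-1, has 1.74 Å for C4-B3 and 2.45 Å for C5-Cl9 and 1.96 Å for B3-Cl9 at the transition state. The breaking bond starts from B3-Cl9 measuring 1.77 Å at the reactant end of the path. The new bonds end with C4-B3 measuring 1.57 Å at the product end of the path and C5-Cl9 measuring 1.75 Å.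

Lengths alone leave the progress of each bond open, and here by bond order is meant the Wiberg bond order in the IAO basis, by charge the IAO charge, at B3LYP-D3(BJ)/def2-SVP. At the saddle point, C4-B3 has covered 62% of the way to its product bond order at the transition state, C5-Cl9 has covered 22% of the way to its product bond order, and B3-Cl9 has covered 36% of the way to its product bond order. C4-B3 is further along than C5-Cl9 at the transition state, and C4-B3 is further along than B3-Cl9 at the transition state. What of the chlorine's transfer between its two partners? Along the path C5-Cl9 and B3-Cl9 change together. Where, then, does the saddle point lie between the two ends? The three forming and breaking bonds have made 40% of their change in bond order on average at the transition state, and the transition state is central. As for intermediates, the path has a single stage.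

Now the open question on the electrons can be settled with charges: partner A has given up 0.30 e of charge at the transition state, and partner B has taken up 0.30 e of charge at the transition state.

Energies come next, and their convention has to be stated: the setting, unless another is named: electronic energy, ωB97M-V/def2-TZVP//B3LYP-D3(BJ)/def2-SVP, the gas phase, with a barrier measured from the separated molecules. What does it take to bend each partner into its shape at the saddle point? The electronic distortion energy of partner B at B3LYP-D3(BJ)/def2-SVP in the gas phase, 29.3 kcal/mol, is larger than that of partner A, 17.1 kcal/mol. Against that distortion stands an electronic interaction energy of -31.4 kcal/mol between the two distorted partners at the transition state at B3LYP-D3(BJ)/def2-SVP in the gas phase.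

How high is the pass itself? The answer from the calculation is a 19.0 kcal/mol barrier at ωB97M-V/def2-TZVP//B3LYP-D3(BJ)/def2-SVP in the gas phase, in electronic energy, above the separated molecules. And where does the step end? It ends with a -13.9 kcal/mol reaction energy at ωB97M-V/def2-TZVP//B3LYP-D3(BJ)/def2-SVP in the gas phase, in electronic energy, between the separate, relaxed molecules of the two sides.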